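The forecaster could see the structures and the bonds that change, and it knew the level and the medium. It could see no number from the calculation. The reaction as drawn is `c1nc2cc(ncn2c1)Oc1c(C)c[c:6]([cH:1][cH:9]1)Nc1c2cc(c(cc2ncn1)O)NC(=O)/C=C/[C@@H]1N(CCC1)C.[CH3:5]>>CN1CCC[C@@H]1/C=C/C(=O)Nc1c(cc2ncnc(N[C:6]3[C@@H:1]([CH3:5])[CH:9]C(Oc4cc5n(cn4)ccn5)=C(C=3)C)c2c1)O`. What happens here is an attack of a small carbon radical at a carbon of a six-membered aromatic ring.

Which bonds are at stake? In the substrate, C1 carries hydrogen and stands in the six-membered ring between C6 and C9. C6 bears the amino nitrogen that bridges to the fused ring system. The methyl radical brings C5, and C1-C5 forms. In the product C1 carries both hydrogen and the methyl group, C1-C9 and C6-C1 are drawn as single bonds, and the unpaired electron is drawn on C9.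

How high should the barrier be? The forecaster reasoned that the main cost would be the partial loss of the ring's aromatic character. The forecaster assumed an unsubstituted benzene ring as its reference. The forecaster argued that a methyl radical should respond only mildly to substituents. It reasoned that the lone pair of the amino nitrogen on C6 should stabilise the developing radical somewhat. Dispersion attraction between the radical and this large molecule should help as well. The forecaster concluded that the barrier should lie slightly under the reference.

How long should the forming bond be at the saddle point? The forecaster judged that the transition state should be early. It concluded that C1-C5 should remain long there, well beyond its final length.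

Now for the calculation. Counting starts at the separated molecules, with gas-phase electronic energy. Behind both energies and geometries stands a neural network potential, OrbMol v2.

What is the barrier? The substrate and the methyl radical face an 8.7 kcal/mol barrier. The blind forecast of 7.5 kcal/mol for the barrier lies 1.2 kcal/mol under the calculated value. The step as a whole carries a -17.8 kcal/mol reaction energy, between the separated, relaxed molecules of both sides. The path was traced from one initial conformer.

How far do the ring bonds at C1 change? The calculated structures open with a C1-C9 distance of 1.38 Å at the reactant end of the path and C6-C1 measuring 1.40 Å at the reactant end. Next stand C1-C9 measuring 1.41 Å in the transition structure and C6-C1 measuring 1.42 Å in the transition structure. Then come C1-C9 measuring 1.50 Å at the end of the path and C6-C1 measuring 1.51 Å in the path's last minimum.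

How long is the new bond? The computation returns C1-C5 at 1.54 Å in the path's last minimum, and beside that C1-C5 measuring 2.20 Å at the transition state. The guess of 2.30 Å for C1-C5 is 0.10 Å longer than the calculated value. The potential was trained to match ωB97M-V in def2-TZVPD. To match DFT on like steps, the energy of the separated reactants was raised by four tenths of a kcal/mol.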